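A student asks: which way round does `[CH2-][N+]#CC` add across `C#C[Si](C)(C)C`, and how high is the barrier on each route?

Let us begin with what is drawn. In `C[C:9]#[N+:3][CH2-:1]`, C1 is a methylene end with a formal negative charge, bonded to N3, which carries a formal positive charge. N3 is triply bonded to C9, and C9 carries a methyl group. In `C[Si](C)(C)[C:4]#[CH:2]`, the triple bond runs between C2 and C4. C2 carries a hydrogen, and C4 carries the trimethylsilyl group.

Two ways of joining the ends are open. The substituted carbon at substituted carbon path is drawn as `C[C:9]#[N+:3][CH2-:1].C[Si](C)(C)[C:4]#[CH:2]>>C[Si](C)(C)[C:4]1=[CH:2][CH2:1][N:3]=[C:9]1C`. There C9-C4 and C1-C2 form, giving `CC1=NCC=C1[Si](C)(C)C`. The substituted carbon at unsubstituted carbon path is drawn as `C[C:9]#[N+:3][CH2-:1].C[Si](C)(C)[C:4]#[CH:2]>>C[Si](C)(C)[C:4]1=[CH:2][C:9](C)=[N:3][CH2:1]1`. There C9-C2 and C1-C4 form, giving `C[C:9]1=[N:3][CH2:1][C:4]([Si](C)(C)C)=[CH:2]1`. Each product is a five-membered ring of four carbons and one nitrogen. C4 is bonded to C9 in the one product and to C1 in the other.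

What would one expect from these structures? One would expect C1 to carry the anionic character and to do the early bonding. The forecaster reasoned that C1 would attack the bare carbon C2 on the substituted carbon at substituted carbon path, and that the electron density pushed into the alkyne would gather on C4 next to silicon. The forecaster thought that silicon would act as a mild acceptor toward that carbon. It reasoned that the large silyl group would stay far from the methylene end. It judged that the methyl on C9 would be small enough for the pairing of C9 with C4 to cost little. On the substituted carbon at unsubstituted carbon path, C1 would have to approach C4 directly and meet the large silyl group head on. That approach should also push negative charge onto bare C2, and the forecaster thought that nothing there would stabilize it. The forecaster reasoned that both influences would point the same way. The forecaster expected that the substituted carbon at substituted carbon path would have the lower barrier.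

Now the barriers. Here the level is ωB97M-V/def2-TZVP//B3LYP-D3(BJ)/def2-SVP in the gas phase, energies are told in electronic energy and a barrier is measured from the separated molecules, save where something else is named. The blind forecast that the substituted carbon at substituted carbon path would have the lower barrier does not hold: the barrier in electronic energy above the separated molecules at ωB97M-V/def2-TZVP//B3LYP-D3(BJ)/def2-SVP in the gas phase on the substituted carbon at unsubstituted carbon path, 6.2 kcal/mol, and that on the substituted carbon at substituted carbon path, 5.6 kcal/mol, are about the same.

Next come the transition states, and the two new bonds of each path. In the optimised structure, C9-C4 at the transition state of the substituted carbon at substituted carbon path, 2.61 Å, is longer than C1-C2, 2.35 Å. The companion structure has its own pair: C9-C2 at the transition state of the substituted carbon at unsubstituted carbon path, 2.36 Å, is shorter than C1-C4, 2.69 Å. By these lengths, the guess that C1 would do the early bonding does not hold on this path.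

With both structures in view, return to the heights of the two saddle points. Here the barrier in electronic energy above the separated molecules at ωB97M-V/def2-TZVP//B3LYP-D3(BJ)/def2-SVP in the gas phase of the substituted carbon at substituted carbon path and that of the substituted carbon at unsubstituted carbon path lie 0.6 kcal/mol apart, which counts as about the same. In the calculation, the substituted carbon at substituted carbon path and the substituted carbon at unsubstituted carbon path lie too close to name a winner.

Next, the electrons at the two saddle points. For this part, charges are IAO charges and bond orders are Wiberg bond orders in the IAO basis, at B3LYP-D3(BJ)/def2-SVP. Where do the saddle points stand along their paths? The transition state is early in both paths. Which atom can be set side by side? Take C9, the carbon carrying the methyl group. Across the pair, the charge on C9 at the transition state of the substituted carbon at unsubstituted carbon path, 0.06 e, is more positive than that at the transition state of the substituted carbon at substituted carbon path, 0.03 e.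

Now the two products, each measured against the starting molecules. The reaction energy in electronic energy between the separate, relaxed molecules of the two sides at ωB97M-V/def2-TZVP//B3LYP-D3(BJ)/def2-SVP in the gas phase on the substituted carbon at unsubstituted carbon path, -90.2 kcal/mol, and that on the substituted carbon at substituted carbon path, -89.9 kcal/mol, are about the same.

One more pair of numbers remains. The barrier in electronic energy above the separated molecules at B3LYP-D3(BJ)/def2-SVP in the gas phase on the substituted carbon at unsubstituted carbon path, 3.0 kcal/mol, and that on the substituted carbon at substituted carbon path, 2.7 kcal/mol, are about the same.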